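When one saddle point carries several numbers, which of them is the barrier?

Take the two bonds at stake in `[nH]1c2[n:3]cnc(c2n(C)c1=O)NCCS(=O)(O)=O.[Br:4][CH2:8]C=C>>[n+:3]1(c2c(c(nc1)NCCS(=O)(O)=O)n(C)c([nH]2)=O)[CH2:8]C=C.[Br-:4]`: N3-C8 forms and C8-Br4 breaks. As drawn, the step is a halide displacement at carbon by a pyridine-type ring nitrogen. The ring nitrogen N3 of the substrate bonds to the methylene carbon C8 of the allyl bromide. In the reactants both molecules are neutral; in the product N3 bears a formal positive charge, and Br4 stands alone as bromide.

There is one saddle point here, and the numbers attached to it differ in what they count. Two questions are open. What kind of energy is being quoted? And from what zero is it counted?

We need one convention to begin with: barriers start from the separate molecules, as gas-phase electronic energy, where nothing else is named. Both geometries and energies rest on OrbMol v2, which is a neural network potential. On that convention this step has a barrier of 33.2 kcal/mol above the separate molecules, in electronic energy. The barrier belongs to one initial conformer.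

Now take the first question and move on from the bare electronic energy to free energy. One term needs a word here. The treatment of low modes after Grimme gives each vibration an entropy between that of a harmonic oscillator and that of a free rotor, closer to the rotor the softer the vibration, while zero-point energy and enthalpy stay harmonic. The same saddle point then carries a barrier of 47.0 kcal/mol above the separate molecules, in free energy (low modes after Grimme, 298 K, 1 atm). As a shift, free energy in place of electronic energy lifts the barrier measured from the separated molecules by 13.8 kcal/mol.

Now the second question. Two partners offer two zeros: the molecules apart, and the pair that they form in contact. Take the pair as zero, and the electronic energy gives a barrier of 38.3 kcal/mol above the partners' complex, in electronic energy. Set side by side, from the two partners' complex the electronic barrier is 5.1 kcal/mol higher than from the separate molecules. With the pair as zero, the free energy gives a barrier of 39.8 kcal/mol above the two partners' complex, in free energy. The potential imitates ωB97M-V in def2-TZVPD.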